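`COC(=O)[C:3](C)=[N+:6]=[N-:5].COCC[C:2]#[CH:4]`

Bonds to make, noted for later me: C3-C4 and N5-C2, in `COC(=O)[C:3](C)=[N+:6]=[N-:5].COCC[C:2]#[CH:4]>>COCC[C:2]1=[CH:4][C@:3](C)(C(=O)OC)[N:6]=[N:5]1`. No atom leaves, and nothing in the drawing comes apart. On the left, C3 is the diazo carbon, carrying the methyl and the ester group. C2 and C4 are the two ends of the alkyne, with the methoxyethyl chain on C2 and the hydrogen on C4. C3-N6 drops to a single bond. C4-C2 is drawn triple on the left and double on the right. C2, C4, C3, N6 and N5 make up the ring of five atoms in the product.

The step drawn here, read from left to right, is a 1,3-dipolar cycloaddition of a diazo compound to an alkyne.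

The saddle point and the minima on both sides were optimised at B3LYP-D3(BJ)/def2-SVP in the gas phase. Every other level here is a single point on those structures. At the saddle point the reacting atoms form a ring of five atoms, and the ester carbonyl group is s-trans to the reacting C3-N6 double bond. Still open: how high is the barrier at the geometry's own level? What does each of the other levels give? And how large is each shift against the geometry's own level?

Convention for these notes: unless something else is named, an energy here is an electronic energy at B3LYP-D3(BJ)/def2-SVP in the gas phase and a barrier is counted from the separated molecules. The saddle point carries a barrier that comes to 13.7 kcal/mol in electronic energy above the separated molecules at B3LYP-D3(BJ)/def2-SVP in the gas phase. A single point with another basis set brings a barrier that comes to 22.2 kcal/mol in electronic energy above the separated molecules at B3LYP/6-31G(d)//B3LYP-D3(BJ)/def2-SVP in the gas phase. Keep that basis set and swap the method, and the calculation has a barrier that comes to 16.6 kcal/mol in electronic energy above the separated molecules at M06-2X/6-31G(d)//B3LYP-D3(BJ)/def2-SVP in the gas phase. Back on the basis set of the geometry's own level, the next single point brings a barrier that comes to 13.5 kcal/mol in electronic energy above the separated molecules at PBE0-D3(BJ)/def2-SVP//B3LYP-D3(BJ)/def2-SVP in the gas phase. The remaining one comes with a barrier that comes to 17.2 kcal/mol in electronic energy above the separated molecules at ωB97X-D/def2-SVP//B3LYP-D3(BJ)/def2-SVP in the gas phase.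

Now the step as a whole, from the two starting molecules to the ring. The geometry's own level has a reaction energy that comes to -46.8 kcal/mol in electronic energy between the separate, relaxed molecules of the two sides at B3LYP-D3(BJ)/def2-SVP in the gas phase. Taking the levels in the same order, the first single point brings a reaction energy that comes to -40.6 kcal/mol in electronic energy between the separate, relaxed molecules of the two sides at B3LYP/6-31G(d)//B3LYP-D3(BJ)/def2-SVP in the gas phase. The second has a reaction energy that comes to -51.7 kcal/mol in electronic energy between the separate, relaxed molecules of the two sides at M06-2X/6-31G(d)//B3LYP-D3(BJ)/def2-SVP in the gas phase. The third comes with a reaction energy that comes to -54.7 kcal/mol in electronic energy between the separate, relaxed molecules of the two sides at PBE0-D3(BJ)/def2-SVP//B3LYP-D3(BJ)/def2-SVP in the gas phase. The fourth carries a reaction energy that comes to -52.9 kcal/mol in electronic energy between the separate, relaxed molecules of the two sides at ωB97X-D/def2-SVP//B3LYP-D3(BJ)/def2-SVP in the gas phase.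

Now the shifts in the barrier, level by level in that order. Beginning with the other basis set, from B3LYP-D3(BJ)/def2-SVP to B3LYP/6-31G(d)//B3LYP-D3(BJ)/def2-SVP the barrier, counted from the separated molecules, rises by 8.5 kcal/mol (this shift includes the effect of dropping the dispersion correction); both barriers are in electronic energy in the gas phase. Next in line, from B3LYP-D3(BJ)/def2-SVP to M06-2X/6-31G(d)//B3LYP-D3(BJ)/def2-SVP the barrier, counted from the separated molecules, rises by 2.9 kcal/mol; both barriers are in electronic energy in the gas phase. On the geometry's basis set again, from B3LYP-D3(BJ)/def2-SVP to PBE0-D3(BJ)/def2-SVP//B3LYP-D3(BJ)/def2-SVP the barrier, counted from the separated molecules, moves by 0.2 kcal/mol: the two values count as about the same; both barriers are in electronic energy in the gas phase. And for the final single point, from B3LYP-D3(BJ)/def2-SVP to ωB97X-D/def2-SVP//B3LYP-D3(BJ)/def2-SVP the barrier, counted from the separated molecules, rises by 3.5 kcal/mol; both barriers are in electronic energy in the gas phase.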